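How high is the barrier for this step, and what does its transition state look like: `Cn1cc[n:4]c1.C#C[CH2:6][Br:9]>>C#C[CH2:6][n+:4]1ccn(C)c1.[Br-:9]`?

On first sight of these structures the forecaster thought that N4 should be a good neutral nucleophile. Its lone pair was expected to lie in the ring plane, and the forecaster reasoned that the positive charge would spread over the ring as far as the methylated nitrogen.

Let us read the drawing slowly before going on. The ring has five atoms, two of them nitrogen. One nitrogen carries a methyl group and N4 carries none. C6 is a methylene carbon that holds Br9 on one side and the carbon-carbon triple bond on the other. On the right of the arrow N4 is bonded to C6 and bears a formal positive charge, and Br9 stands alone as bromide. So N4-C6 forms and C6-Br9 breaks.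

The step drawn here, read from left to right, is a Menshutkin-type alkylation of an azine or azole at nitrogen by an alkyl halide.

Partner A is `Cn1cc[n:4]c1`, which bears N4, and partner B is `C#C[CH2:6][Br:9]`, which bears C6 and Br9.

Now back to the reasoning from the structures. The forecaster reasoned that the triple bond next to C6 would conjugate with the forming and breaking bonds and lower the barrier. It also expected bromide to be a good leaving group. Charge separation from neutral molecules was expected to cost energy, but the forecaster thought the polar continuum would stabilise the developing ion pair. From these points it guessed a figure for the barrier.

The forecaster then pictured the geometry. It expected C6-Br9 to be clearly stretched at the transition state. N4-C6 should still be long, since bond formation with a neutral nucleophile should lag somewhat. Charge separation was expected to be uphill in electronic energy. The forecaster argued that a well-extended leaving group beside a long new bond should put the transition state past the midpoint. It concluded that the transition state would be late.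

Now we can open the calculation, and we begin with the bond that breaks. The computed geometry has C6-Br9 measuring 2.00 Å at the reactant end of the path, and then C6-Br9 measuring 2.48 Å at the transition state. The forecast of 2.45 Å for C6-Br9 proved 0.03 Å too short, which counts as a hit.

The bond that forms comes next. The path offers N4-C6 measuring 1.47 Å at the product end of the path, and at the saddle point N4-C6 measuring 2.23 Å at the transition state. The forecast of 2.10 Å for N4-C6 proved 0.13 Å too short, which counts as a hit.

Lengths are one measure, and electrons give us another. Bond orders are Wiberg bond orders in the IAO basis and charges are IAO charges. In the calculation the bromine atom appears as Br9 with a charge of -0.10 e at the reactant end of the path, and then as Br9 with a charge of -0.58 e at the transition state.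

How far have the two bonds come? The optimised structure has N4-C6 with a bond order of 0.27 and C6-Br9 with a bond order of 0.47. N4-C6 stands at 29% of its change in bond order, and C6-Br9 stands at 50% of its change in bond order. The two forming and breaking bonds have made 39% of their change in bond order on average. The blind forecast that the transition state would be late does not hold: the transition state is early.

That leaves your first question, the height of the barrier, and for it we need the energy convention. Unless something else is named, barriers are counted from the separated molecules and given in electronic energy, in a conductor-like polarizable continuum model of acetonitrile, at B3LYP-D3(BJ)/ma-def2-SVP (with p functions on hydrogen); the geometries were optimised in that medium too.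

Take the frontier orbitals of the two molecules. Partner A has the HOMO of partner A at -6.6 eV and the LUMO of partner A at 0.0 eV. Partner B has the HOMO of partner B at -7.8 eV and the LUMO of partner B at -1.5 eV. Across the two molecules, the gap from the HOMO of partner B to the LUMO of partner A, 7.9 eV, is larger than the gap from the HOMO of partner A to the LUMO of partner B, 5.1 eV.

For the whole step, the computed balance is a reaction energy that comes to -25.1 kcal/mol between the separate, relaxed molecules of the two sides, in electronic energy at B3LYP-D3(BJ)/ma-def2-SVP (with p functions on hydrogen) in a conductor-like polarizable continuum model of acetonitrile. The forecast that charge separation would be uphill does not hold for the whole step at this level. The path has a single stage.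

Now ask what it costs to bring the two molecules into their transition-state shapes. The electronic distortion energy of partner B at B3LYP-D3(BJ)/ma-def2-SVP (with p functions on hydrogen) in a conductor-like polarizable continuum model of acetonitrile, 16.2 kcal/mol, is larger than that of partner A, 0.3 kcal/mol.

The last stretch brings in the attraction between the two partners as well. The 0.3 kcal/mol of electronic energy to distort partner A, the 16.2 kcal/mol of electronic energy to distort partner B and the electronic interaction energy of -7.2 kcal/mol between them add up to the barrier of 9.3 kcal/mol in electronic energy above the separated molecules at B3LYP-D3(BJ)/ma-def2-SVP (with p functions on hydrogen) in a conductor-like polarizable continuum model of acetonitrile. The blind forecast of 19.0 kcal/mol for the barrier in electronic energy above the separated molecules at B3LYP-D3(BJ)/ma-def2-SVP (with p functions on hydrogen) in a conductor-like polarizable continuum model of acetonitrile proved 9.7 kcal/mol too high.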